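What can be read off the drawings before any number is asked for? The first partner is methanol, `C[OH:5]`: O5 carries a methyl group and the hydrogen H5. The second partner is `N/[N:8]=[N:7]\O`: N8 and N7 are joined by a double bond, N8 bears an amino group and N7 bears a hydroxyl group. In the product `C[O:5][N:8](N)[NH:7]O` O5 sits on N8 and the former H5 sits on N7. Two bonds form, H5-N7 and O5-N8. One bond, O5-H5, breaks. N7-N8 drops to a single bond. The four reacting atoms O5, H5, N7 and N8 make up a ring of four atoms at the transition state.

What would one expect from this alone? The forecaster reasoned that a ring of this size should give poor overlap, and that the barrier should be raised by it. It reasoned that the amino group on N8 would push electron density toward N7, so that N7 would take the proton and N8 would take the oxygen. The forecaster judged the shift of the proton to be the easiest motion, and it thought the neutral oxygen a weak nucleophile toward N8. O5-H5 was therefore expected to change before O5-N8 along the path. The forecaster concluded that the transition state would lie late. It pictured the path as one continuous stage, and it expected no intermediate to be hidden in it.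

A sceptic needs conventions before accepting any value. For everything below, energies are given in electronic energy at B3LYP-D3(BJ)/def2-SVP in the gas phase, unless something else is named, and a barrier is counted from the complex of the two partners. Likewise, by bond order is meant the Wiberg bond order in the IAO basis, by charge the IAO charge.

Where do the proton and the oxygen stand on the way up to the top? Looking at H5 between its two neighbours and at the distance from O5 to N8, one finds that at 24% of the stretch of the path in which the bonds change the electronic energy at B3LYP-D3(BJ)/def2-SVP in the gas phase is 62.9 kcal/mol above the complex of the two partners, with H5-N7 at 1.16 Å (bond order 0.56), O5-N8 at 2.14 Å (0.28), O5-H5 at 1.42 Å (0.31).

How high is the top itself? The path's own summit corresponds to a barrier of 63.8 kcal/mol in electronic energy above the complex of the two partners at B3LYP-D3(BJ)/def2-SVP in the gas phase. A single-point energy on the same geometry yields a barrier of 67.8 kcal/mol in electronic energy above the complex of the two partners at ωB97M-V/def2-TZVP//B3LYP-D3(BJ)/def2-SVP in the gas phase. Set against these heights, the blind forecast of 35.0 kcal/mol for the barrier in electronic energy above the complex of the two partners at B3LYP-D3(BJ)/def2-SVP in the gas phase lies 28.8 kcal/mol under the calculated value.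

Where on the path does that summit lie? The computed profile shows that the transition state comes at 29% of the stretch of the path in which the bonds change. As to its position, the blind forecast that the transition state would be late holds: judged by how far the bond changes have come, the transition state is late.

What remains to be looked at beyond the summit? The thing to watch is the contact between O5 and N8, with H5 now beside N7. In the calculation, at 74% of the stretch of the path in which the bonds change the electronic energy at B3LYP-D3(BJ)/def2-SVP in the gas phase is 55.3 kcal/mol above the complex of the two partners, with H5-N7 at 1.02 Å (bond order 0.86), O5-N8 at 1.82 Å (0.60), O5-H5 at 2.10 Å (0.03).

Is there any pause on the way across? The blind forecast that the path would run in one stage holds: the path has a single stage.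

Which bond can be said to change ahead of which? At the saddle point itself, at the transition state, O5-H5 is further along than O5-N8. Concerning the sequence along the whole path, the blind forecast that O5-H5 would change before O5-N8 along the path has the numbers leaning in its favour: they put O5-H5 ahead, though not by enough on every measure for a firm call.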